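Student: Which bonds have to be made and broken in `C[N-:8][N+:9]#[C:4]C(F)(F)F.Clc1ccccc1C[C:2]#[CH:1]>>C[n:8]1[n:9][c:4](C(F)(F)F)[c:2](Cc2ccccc2Cl)[cH:1]1`?

Tutor: Two bonds have to be made, C4-C2 and N8-C1. As drawn, from left to right, this step is a 1,3-dipolar cycloaddition of a nitrile imine to an alkyne. Take the left side atom by atom. The nitrile imine is a short chain: a methyl group stands on N8, which carries a formal negative charge; N8 is joined to N9, which carries a formal positive charge; N9 is joined by a triple bond to C4; and C4 bears a trifluoromethyl group. The alkyne has its triple bond between C2 and C1. C1 is the terminal carbon and bears one hydrogen. C2 bears a methylene group, and that methylene links it to a benzene ring with a chlorine on the neighbouring ring carbon. On the right stands one molecule, `C[n:8]1[cH:1][c:2](Cc2ccccc2Cl)[c:4](C(F)(F)F)[n:9]1`, a pyrazole with no formal charges. Its five-membered ring runs N8, N9, C4, C2, C1 and closes back onto N8. C4-C2 is the new bond between the two carbons that carry substituents, the trifluoromethyl group and the chlorobenzyl group. N8-C1 is the new bond between the methylated nitrogen and the carbon that bears the hydrogen. C4-N9 and C2-C1 stand as triple bonds on the left and as ring bonds of the pyrazole on the right.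

Electronic energies in the gas phase are used throughout; the two levels differ in how the energy is computed, not in the structures: the geometries are those of B3LYP-D3(BJ)/def2-SVP; reaction energies are differences between the separate, relaxed molecules of the two sides. This step's reaction energy is -114.1 kcal/mol at M06-2X/def2-TZVP and -118.0 kcal/mol at ωB97M-V/def2-TZVP; the shift is -3.9 kcal/mol. Among the 384 steps counted for this class, the median shift is -4.0 kcal/mol and eight of ten fall between -5.1 kcal/mol and -3.1 kcal/mol; this step is among those counted and lies inside that span. For a further step in this class, take 4.0 kcal/mol off its reaction energy at M06-2X/def2-TZVP to estimate the one at ωB97M-V/def2-TZVP, give or take 1.1 kcal/mol, that span's farthest reach from its median; the margin tells how well the one level can stand in for the other in this class, not how accurate either is. For this step the rule yields -114.1 kcal/mol less 4.0 kcal/mol, that is -118.1 kcal/mol, against -118.0 kcal/mol at ωB97M-V/def2-TZVP; the difference, 0.1 kcal/mol, is inside the margin.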